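`[H]/N=C/[CH:6]=[CH2:4].C=[CH:2][CH3:3]`

H2-C6 and H3-C4 form, C2-H2 and C3-H3 break, in the reaction `[H]/N=C/[CH:6]=[CH2:4].C=[CH:2][CH3:3]>>C=[C:2]=[CH2:3].[H]/N=C/[CH2:6][CH3:4]`. What changes in this step is this: two carbon-hydrogen bonds form, two carbon-hydrogen bonds break, a carbon-carbon single bond becomes a double bond and a carbon-carbon double bond becomes a single bond; the class of this step holds steps that start from two molecules, taken from a public data set and computed anew, that share one pattern of such changes with it. The sorting looks at the changing bonds and at which of them share an atom, at nothing beyond in the molecules; the members hold up to 10 non-hydrogen atoms.

One molecule is an imine carrying a vinyl group: the nitrogen bears one hydrogen, and the imine carbon bears one hydrogen and is joined to C6. C6 bears one hydrogen and is double-bonded to C4, a methylene end. The other molecule is propene. Its C2 bears H2, is double-bonded to an unlabelled methylene end and is joined to C3, a methyl carbon with H3 among its three hydrogens. Note for later: H2 and H3 are bonded to neighbouring carbons of propene, C2 and C3, and their new partners, C6 and C4, are neighbours as well. At the saddle point the reacting atoms C2, H2, C6, C4, H3 and C3 form a ring of six atoms. C3-C2 rises to a double bond and C6-C4 drops to a single bond. New on the product side: an allene, with C2 bearing two double bonds and no hydrogen and C3 a methylene end, and a propanimine, with C6 a methylene group carrying H2 and C4 a methyl group carrying H3.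

The two barriers are taken from the separated molecules; one level serves throughout, B3LYP-D3(BJ)/def2-SVP, for geometries and harmonic frequencies too; free energies are for ideal gases at 1 atm each, 298.15 K; in this class two molecules meet at the saddle point. A free energy of activation holds more than the electronic barrier: the changes in zero-point energy and thermal enthalpy, and the entropy change times minus the temperature. This step's barrier is 50.3 kcal/mol in electronic energy and 58.5 kcal/mol in free energy: a correction of +8.2 kcal/mol. Taken alone the entropy term amounts to +12.3 kcal/mol; joining two freely moving molecules into one unit at the saddle point trades translation and rotation for vibration. 74 steps counted for the class: a median correction of +8.1 kcal/mol, four in five between +7.2 kcal/mol and +9.0 kcal/mol; this step's correction lies inside that range. The rule to carry over: electronic barrier plus 8.1 kcal/mol gives the barrier in free energy, within 0.9 kcal/mol for at least four in five counted steps. 50.3 kcal/mol plus 8.1 kcal/mol makes 58.4 kcal/mol; computed: 58.5 kcal/mol; the gap, 0.1 kcal/mol, lies inside the margin. B3LYP-D3(BJ)/def2-SVP puts this step's electronic barrier too low: on the same geometries ωB97M-V/def2-TZVP gives 59.7 kcal/mol.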